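Student: Which bonds change in `O=[S:7]1(=O)[CH2:1][CH:5]=[C:2](C(F)(F)F)[C@@H:8]1c1ccccc1>>O=[S:7]=O.FC(F)(F)/[C:2]([CH:5]=[CH2:1])=[CH:8]/c1ccccc1`, and what does this step come to in numbers?

Tutor: Two bonds have to break, C1-S7 and C8-S7, and both of them end at the one sulfur atom, S7. As drawn, from left to right, this step is a cheletropic loss of sulfur dioxide from a 3-sulfolene to a diene.

Take the left side of the arrow. The reactant, `O=[S:7]1(=O)[CH2:1][CH:5]=[C:2](C(F)(F)F)[C@@H:8]1c1ccccc1`, is a single molecule built on a five-membered ring of S7, C1, C5, C2 and C8, with two oxygen atoms on S7. The right side holds two molecules. One is sulfur dioxide, `O=[S:7]=O`, made up of S7 and its two oxygen atoms. The other is the open-chain diene `[CH2:1]=[CH:5]/[C:2](=[CH:8]\c1ccccc1)C(F)(F)F`, whose four-carbon chain runs C1, C5, C2, C8.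

The drawing shows no bond between two atoms that were unbonded on the left. The new features of the product side are double bonds between atoms that were already joined: C1-C5 rises to a double bond and C2-C8 rises to a double bond, while C5-C2 drops to a single bond.

The two carbon atoms that lose S7 differ. C1 is a methylene carbon, and it becomes the methylene end of the diene. C8 carries a hydrogen atom and the phenyl ring, and it is a stereocentre as drawn on the left. It is no stereocentre on the right. C2 carries the trifluoromethyl group. As drawn, that group and the phenyl ring stand on opposite sides of the C2-C8 double bond.

Throughout this class one molecule becomes two; geometries, harmonic frequencies and energies are all computed at B3LYP-D3(BJ)/def2-SVP in the gas phase; both reaction energies are differences between the separate, relaxed molecules of the two sides, product side less reactant side. A correction of -3.1 kcal/mol leads from this step's reaction energy of 7.1 kcal/mol in electronic energy to 4.0 kcal/mol with zero-point energy. Every vibration keeps some energy even at absolute zero, its zero-point energy; two molecules made from one have fewer vibrations together than the one had. Across all classes, over 8,144 computed steps in which one molecule becomes two (none larger than 24 non-hydrogen atoms), the corrections have their median at -3.8 kcal/mol; -5.0 kcal/mol to -2.4 kcal/mol holds four in five; a step of an unknown class can go by this: take 3.8 kcal/mol off its electronic reaction energy, give or take 1.4 kcal/mol. Within the class, over 493 counted steps, the correction has its median at -3.5 kcal/mol; -3.8 kcal/mol to -3.2 kcal/mol holds four of five; this step's own correction lies over that range. The finer rule puts the reaction energy with zero-point energy of a further step of the class at its electronic reaction energy less 3.5 kcal/mol, margin 0.3 kcal/mol, as far as that range reaches from the median; what the margin covers is the correction's spread, not the error of a reaction energy. On this step the coarser rule gives 3.3 kcal/mol against 4.0 kcal/mol computed: 0.7 kcal/mol apart, inside the coarser rule's margin of 1.4 kcal/mol. The class's rule yields 7.1 kcal/mol less 3.5 kcal/mol, that is 3.6 kcal/mol, and leaves 0.4 kcal/mol to the computed 4.0 kcal/mol: outside the class's margin of 0.3 kcal/mol; of the two the class's rule lands nearer. B3LYP-D3(BJ)/def2-SVP puts this step's electronic reaction energy too low: on the same geometries ωB97M-V/def2-TZVP gives +15.7 kcal/mol.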